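Can you take me through this step from its structures, atom by atom?

Gladly. Begin with the drawing, `COC(=O)[N-:1][N+:3](C)=[CH2:5].Br[C:4]#[CH:7]>>COC(=O)[N:1]1[N:3](C)[CH2:5][CH:7]=[C:4]1Br`, and with what sits on the reacting atoms. N1 carries the methoxycarbonyl group and a formal negative charge. Its neighbour N3 carries a methyl group and a formal positive charge, and N3 is joined by a double bond to C5, a methylene end. In the other molecule, C4 carries the bromine and C7 carries a hydrogen, and a triple bond links these two carbons.

The step drawn here, read from left to right, is a 1,3-dipolar cycloaddition of an azomethine imine to an alkyne.

The left-hand partner, `[CH2:5]=[N+:3](C)[N-:1]C(=O)OC`, is an open chain running through C5, N3 and N1; the right-hand partner, `[CH:7]#[C:4]Br`, is bromoacetylene. The product side holds one molecule, `COC(=O)[N:1]1[C:4](Br)=[CH:7][CH2:5][N:3]1C`, a five-membered ring with two adjacent nitrogens. Two bonds are new there: C5-C7 forms between the methylene end and the hydrogen-bearing carbon, and N1-C4 forms between the negatively charged nitrogen and the bromine-bearing carbon. Both formal charges are gone on this side. C5-N3 drops to a single bond. C7-C4 drops from a triple to a double bond.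

Each reaction energy is taken between the separate, relaxed molecules of the two sides; only the level of the energy changes: the geometries are those of B3LYP-D3(BJ)/def2-SVP; the energies are electronic, in the gas phase. This step's reaction energy is -60.3 kcal/mol at M06-2X/def2-TZVP and -64.1 kcal/mol at ωB97M-V/def2-TZVP; the shift is -3.8 kcal/mol. In this class, with 137 steps counted, the median shift is -3.2 kcal/mol, with eight of ten between -4.0 kcal/mol and -2.5 kcal/mol; this step is among those counted and lies inside that span. With a further step of this class in hand, the class's rule gives its reaction energy at ωB97M-V/def2-TZVP as the one at M06-2X/def2-TZVP less 3.2 kcal/mol, give or take 0.8 kcal/mol, that span's farthest reach from its median; it is the shift's spread that the margin measures: how near either level comes to the true value is another matter. For this step the rule yields -60.3 kcal/mol less 3.2 kcal/mol, that is -63.5 kcal/mol, where ωB97M-V/def2-TZVP gives -64.1 kcal/mol; 0.6 kcal/mol apart, inside the margin.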